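The step `F[B:1](F)[CH2:8]/[CH:7]=[CH:3]/c1ccc(Br)cc1>>F[B:1](F)[C@@H:3](c1ccc(Br)cc1)[CH:7]=[CH2:8]` has two bonds to change at boron: B1-C3 forms and B1-C8 breaks. As drawn, from left to right, this step is a 1,3-borotropic shift of an allylboron compound. In the reactant `F[B:1](F)[CH2:8]/[CH:7]=[CH:3]/c1ccc(Br)cc1`, B1 carries two fluorine atoms and is joined to the methylene carbon C8; C7 and C3 share the double bond, and C3 carries the bromophenyl ring. Along the way C8-C7 rises to a double bond and C7-C3 drops to a single bond. Boron travels from one end of the three-carbon chain to the other, and C3, bonded to hydrogen, the ring, C7 and boron, is a stereocentre in the product.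

How high is the saddle point between these two structures? From which point is its height counted, and how far does the figure move when the level of theory or the surrounding medium changes? For the answers, energies are given in electronic energy at ωB97M-V/def2-TZVP//B3LYP-D3(BJ)/def2-SVP in the gas phase, unless something else is named, and a barrier is counted from the reactant at its lowest located minimum. On that count the calculation arrives at a 32.0 kcal/mol barrier in electronic energy above the reactant at its lowest located minimum at ωB97M-V/def2-TZVP//B3LYP-D3(BJ)/def2-SVP in the gas phase.

The path from the saddle point ends, on the reactant side, in a minimum that is a starting point of its own. Counted from there, the same saddle point carries a 31.5 kcal/mol barrier in electronic energy above the minimum at the reactant end of the path at ωB97M-V/def2-TZVP//B3LYP-D3(BJ)/def2-SVP in the gas phase.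

Next the structures stay untouched and the method of the energy is varied. Keeping the structures of the saddle point and of the minima on both sides as B3LYP-D3(BJ)/def2-SVP gave them, the barrier in electronic energy above the reactant at its lowest located minimum in the gas phase is 33.0 kcal/mol at B3LYP-D3(BJ)/def2-SVP, 35.0 kcal/mol at B3LYP/6-31G(d), 33.8 kcal/mol at B3LYP-D3(BJ)/6-31G(d), 28.2 kcal/mol at PBE0-D3(BJ)/def2-SVP and 32.0 kcal/mol at ωB97M-V/def2-TZVP. Each figure can be set against the level that supplied the geometries. Going from B3LYP-D3(BJ)/def2-SVP to B3LYP/6-31G(d)//B3LYP-D3(BJ)/def2-SVP, in electronic energy in the gas phase, raises the barrier, counted from the reactant at its lowest located minimum, by 2.0 kcal/mol, and going from B3LYP-D3(BJ)/def2-SVP to B3LYP-D3(BJ)/6-31G(d)//B3LYP-D3(BJ)/def2-SVP, in electronic energy in the gas phase, moves the barrier, counted from the reactant at its lowest located minimum, by 0.8 kcal/mol, which counts as about the same. Third in this series, going from B3LYP-D3(BJ)/def2-SVP to PBE0-D3(BJ)/def2-SVP//B3LYP-D3(BJ)/def2-SVP, in electronic energy in the gas phase, lowers the barrier, counted from the reactant at its lowest located minimum, by 4.8 kcal/mol.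

The last variation is the medium, treated as a continuum, with two models for each of two solvents. For the first solvent, going from the gas phase to a conductor-like polarizable continuum model of acetonitrile at B3LYP-D3(BJ)/def2-SVP, in electronic energy, lowers the barrier, counted from the reactant at its lowest located minimum, by 1.7 kcal/mol, and going from the gas phase to the SMD (solvation model based on density) continuum model of acetonitrile at B3LYP-D3(BJ)/def2-SVP, in electronic energy, lowers the barrier, counted from the reactant at its lowest located minimum, by 1.5 kcal/mol. For the second solvent, going from the gas phase to a conductor-like polarizable continuum model of toluene at B3LYP-D3(BJ)/def2-SVP, in electronic energy, moves the barrier, counted from the reactant at its lowest located minimum, by 0.9 kcal/mol, which counts as about the same, and going from the gas phase to the SMD (solvation model based on density) continuum model of toluene at B3LYP-D3(BJ)/def2-SVP, in electronic energy, moves the barrier, counted from the reactant at its lowest located minimum, by 0.5 kcal/mol, which counts as about the same.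

The path ends at `[CH2:8]=[CH:7][C@@H:3]([B:1](F)F)c1ccc(Br)cc1`, with boron on C3 and C8 as the methylene end of the new double bond. The step has a 6.8 kcal/mol reaction energy in electronic energy between the minima at the two ends of the path at B3LYP-D3(BJ)/def2-SVP in the gas phase. It also has a 5.1 kcal/mol reaction energy in electronic energy between the minima at the two ends of the path at ωB97M-V/def2-TZVP//B3LYP-D3(BJ)/def2-SVP in the gas phase.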